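Student: One saddle point, and yet I keep seeing several barriers for it. Which number is the barrier?

Tutor: Start with the bonds. In `COc1cccc([N:5]=[N+:4]=[N-:1])c1.C[C:6]#[CH:3]>>COc1cccc(-[n:5]2[n:4][n:1][c:6](C)[cH:3]2)c1`, N5-C3 and N1-C6 are the two that form, and none breaks. N4-N1 and C3-C6 go down in computed bond order along the path, and neither comes apart. N5 carries the methoxyphenyl ring, N4 is the middle nitrogen and N1 is the end of the chain. On the other partner, C6 carries the methyl group and C3 carries a hydrogen. The product has a five-membered ring. The step drawn here, read from left to right, is a 1,3-dipolar cycloaddition of an azide to an alkyne.

Two questions stay open. How high is the saddle point between these two ends? And how far does that height move when we change what we call energy, or where we start counting? Every answer below describes the same saddle point.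

We need a convention for the count: the level is ωB97M-V/def2-TZVP//B3LYP-D3(BJ)/def2-SVP in the gas phase, the energies are given in electronic energy and a barrier is counted from the separated molecules, unless something else is named. The plain answer to your question is then a barrier that comes to 21.1 kcal/mol above the separated molecules, in electronic energy at ωB97M-V/def2-TZVP//B3LYP-D3(BJ)/def2-SVP in the gas phase. Keep that figure as the reference, and walk through the kinds of energy one at a time.

Where does the saddle point stand once the molecules vibrate at their zero point? Here we have a barrier that comes to 21.9 kcal/mol above the separated molecules, in electronic energy with zero-point energy at ωB97M-V/def2-TZVP//B3LYP-D3(BJ)/def2-SVP in the gas phase.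

The enthalpy of activation is the difference in enthalpy between the transition state and its starting point. For this step the calculation arrives at a barrier that comes to 21.5 kcal/mol above the separated molecules, in enthalpy at ωB97M-V/def2-TZVP//B3LYP-D3(BJ)/def2-SVP in the gas phase.

And the free energy, in its harmonic form? It stands at a barrier that comes to 32.4 kcal/mol above the separated molecules, in free energy (harmonic, 1 atm) at ωB97M-V/def2-TZVP//B3LYP-D3(BJ)/def2-SVP in the gas phase. The low vibrational modes can be treated another way, and that is a separate choice. With that choice the figure is a barrier that comes to 33.4 kcal/mol above the separated molecules, in free energy (low modes after Grimme, 1 atm) at ωB97M-V/def2-TZVP//B3LYP-D3(BJ)/def2-SVP in the gas phase.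

The standard state is another choice, and each treatment has to make it. With the new standard state, the harmonic route comes to a barrier that comes to 30.5 kcal/mol above the separated molecules, in free energy (harmonic, 1 M) at ωB97M-V/def2-TZVP//B3LYP-D3(BJ)/def2-SVP in the gas phase. The low-mode route comes to a barrier that comes to 31.5 kcal/mol above the separated molecules, in free energy (low modes after Grimme, 1 M) at ωB97M-V/def2-TZVP//B3LYP-D3(BJ)/def2-SVP in the gas phase.

Now the second question: from where do we count? Until now every barrier has started from the separated molecules. The other zero is the complex that the two partners form once they have met. Returning to the first kind of energy, the same saddle point stands at a barrier that comes to 24.8 kcal/mol above the complex of the two partners, in electronic energy at ωB97M-V/def2-TZVP//B3LYP-D3(BJ)/def2-SVP in the gas phase. The last free energy of our walk, counted from that complex, is a barrier that comes to 26.4 kcal/mol above the complex of the two partners, in free energy (low modes after Grimme, 1 M) at ωB97M-V/def2-TZVP//B3LYP-D3(BJ)/def2-SVP in the gas phase.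

How far apart do the two zeros lie at the level of the geometries? Counted from the complex of the two partners the barrier in electronic energy at B3LYP-D3(BJ)/def2-SVP in the gas phase is 5.3 kcal/mol higher than counted from the separated molecules. The depth of the complex is no sharp number here: in a double-zeta basis close partners borrow each other's basis functions, and that lowers both the complex and the transition state by a few kcal/mol against the separated molecules.

Where does the step lead? The calculation finds a reaction energy that comes to -65.3 kcal/mol between the minima at the two ends of the path, in electronic energy at B3LYP-D3(BJ)/def2-SVP in the gas phase. The step shows a reaction energy that comes to -67.6 kcal/mol between the minima at the two ends of the path, in electronic energy at ωB97M-V/def2-TZVP//B3LYP-D3(BJ)/def2-SVP in the gas phase.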